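`COC[C:2](=[CH2:5])[N-:1][N+:4]#[C:8]c1ccccc1`

A phenyl ring sits on C8, a methoxymethyl group on C2, and two hydrogens on C5 in the step drawn as `COC[C:2](=[CH2:5])[N-:1][N+:4]#[C:8]c1ccccc1>>COC[C:2]1=[N:1][N:4]=[C:8](c2ccccc2)[CH2:5]1`.

As drawn, from left to right, this step is a 1,5-electrocyclisation of an N-vinyl nitrile imine.

What is the molecule on the left? The five labelled atoms form an open chain, running C5, C2, N1, N4, C8. C5 is a methylene end, joined to C2 by a double bond. N1 bears a formal negative charge and N4 a formal positive charge, and N4 is triply bonded to C8. The ether oxygen of the methoxymethyl group stands one carbon away from C2.

What is the molecule on the right? The two ends of that chain are joined, and a five-membered ring with two adjacent nitrogens results. The ring holds two double bonds, N1-C2 and C8-N4, and no atom in it bears a formal charge. C5 is the one methylene of the ring.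

Which bonds are new, and which are gone? C8-C5 forms and closes the ring. No pair of atoms bonded on the left stands unbonded on the right. Between atoms joined on both sides, C2-C5 drops to a single bond, N1-C2 rises to a double bond, and C8-N4 drops from a triple to a double bond.

A reaction energy here is the product side's energy less the reactant side's, taken between the reactant and the product, each at its lowest located minimum; throughout this class one molecule becomes another; energies, geometries and harmonic frequencies alike come from B3LYP-D3(BJ)/def2-SVP, gas phase; each species counts as an ideal gas at 1 atm, 298.15 K. In electronic energy the reaction energy is -38.2 kcal/mol, in free energy -35.8 kcal/mol: this step's correction comes to +2.4 kcal/mol. +1.7 kcal/mol is the entropy term by itself: with the count of molecules unchanged, translation carries over and rotation nearly so; beside the entropy term stands +0.7 kcal/mol of zero-point energy and thermal enthalpy. Whatever the class, over 14,077 computed steps in which one molecule becomes another, the largest with 26 non-hydrogen atoms, the middle one of the corrections is 0.0 kcal/mol; four in five stay between -1.7 kcal/mol and +2.8 kcal/mol; without a class to go by, the estimate is the electronic reaction energy itself, give or take 2.8 kcal/mol. Among 133 counted steps of this class the median correction is +3.5 kcal/mol; +2.4 kcal/mol to +4.0 kcal/mol holds four in five; this step lies at the lower end of that range. Knowing the class sharpens the estimate: add 3.5 kcal/mol to the electronic reaction energy of a further step to reach the one in free energy, margin 1.1 kcal/mol, that range's farthest reach from its median; neither margin says how accurate a reaction energy is at this level: each measures the spread of the correction. Worked on this step, the rule by the count of molecules keeps -38.2 kcal/mol; computed: -35.8 kcal/mol; 2.4 kcal/mol apart, inside the count's margin of 2.8 kcal/mol. The class's rule yields -38.2 kcal/mol plus 3.5 kcal/mol, that is -34.7 kcal/mol, and leaves 1.1 kcal/mol to the computed -35.8 kcal/mol: inside the class's margin of 1.1 kcal/mol; on this step the class's rule is the closer of the two. B3LYP-D3(BJ)/def2-SVP puts this step's electronic reaction energy too high: on the same geometries ωB97M-V/def2-TZVP gives -51.0 kcal/mol.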